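`FC(F)(F)c1cccc([C:7]2=[CH:2][CH:5]=[CH:6]C[CH2:9]2)c1`

One bond has to be made and one has to be broken: H9-C6 forms and H9-C9 breaks. The hydrogen H9 leaves one ring carbon and arrives at another, and nothing else changes partners.

What does that mean for the drawn structures? The reactant is `FC(F)(F)c1cccc([C:7]2=[CH:2][CH:5]=[CH:6]C[CH2:9]2)c1`. Its six-membered carbocycle carries the aryl group with the trifluoromethyl substituent on C7, and a diene runs from C7 through C2 and C5 to C6. C9, next to C7, is a saturated carbon that holds H9.

Where do the double bonds go once H9 has moved? The product is `FC(F)(F)c1cccc([C:7]2=[CH:9]C[CH2:6][CH:5]=[CH:2]2)c1`. C9-C7 rises to a double bond. C7-C2 drops to a single bond. C2-C5 rises to a double bond. C5-C6 drops to a single bond. The diene is still there, displaced along the chain, and C6 is now the saturated carbon with the former H9. The aryl group stays on C7 throughout.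

How high is the saddle point for this hydrogen transfer, and how does the number depend on the level that is asked? Before any energy the convention has to be fixed: the level is B3LYP-D3(BJ)/def2-SVP in the gas phase and the energies are given in electronic energy, unless something else is named; a barrier is counted from the reactant at its lowest located minimum. The saddle point and the minima on both sides were optimised there, and every other level is a single point on those structures.

What is the barrier at the level of the geometries? The climb from `FC(F)(F)c1cccc(C2=CC=CCC2)c1` comes out as a barrier in electronic energy above the reactant at its lowest located minimum at B3LYP-D3(BJ)/def2-SVP in the gas phase that comes to 44.1 kcal/mol.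

What do the other levels give for the same saddle point? One of them returns a barrier in electronic energy above the reactant at its lowest located minimum at M06-2X/def2-TZVP//B3LYP-D3(BJ)/def2-SVP in the gas phase that comes to 45.2 kcal/mol. The next in line has a barrier in electronic energy above the reactant at its lowest located minimum at PBE0-D3(BJ)/def2-TZVP//B3LYP-D3(BJ)/def2-SVP in the gas phase that comes to 42.2 kcal/mol. A further single point yields a barrier in electronic energy above the reactant at its lowest located minimum at ωB97M-V/def2-TZVP//B3LYP-D3(BJ)/def2-SVP in the gas phase that comes to 44.7 kcal/mol. Then come two levels that share a name and differ in basis set: the calculation finds a barrier in electronic energy above the reactant at its lowest located minimum at ωB97X-D/def2-SVP//B3LYP-D3(BJ)/def2-SVP in the gas phase that comes to 45.2 kcal/mol, and beside it stands a barrier in electronic energy above the reactant at its lowest located minimum at ωB97X-D/def2-TZVP//B3LYP-D3(BJ)/def2-SVP in the gas phase that comes to 45.6 kcal/mol.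

Where does the product lie against the reactant? For the level of the geometries the answer is a reaction energy in electronic energy between the separate, relaxed molecules of the two sides at B3LYP-D3(BJ)/def2-SVP in the gas phase that comes to 1.6 kcal/mol. The single points provide a reaction energy in electronic energy between the separate, relaxed molecules of the two sides at M06-2X/def2-TZVP//B3LYP-D3(BJ)/def2-SVP in the gas phase that comes to 1.0 kcal/mol, a reaction energy in electronic energy between the separate, relaxed molecules of the two sides at PBE0-D3(BJ)/def2-TZVP//B3LYP-D3(BJ)/def2-SVP in the gas phase that comes to 1.3 kcal/mol and a reaction energy in electronic energy between the separate, relaxed molecules of the two sides at ωB97M-V/def2-TZVP//B3LYP-D3(BJ)/def2-SVP in the gas phase that comes to 0.7 kcal/mol. The remaining pair has a reaction energy in electronic energy between the separate, relaxed molecules of the two sides at ωB97X-D/def2-SVP//B3LYP-D3(BJ)/def2-SVP in the gas phase that comes to 1.2 kcal/mol and a reaction energy in electronic energy between the separate, relaxed molecules of the two sides at ωB97X-D/def2-TZVP//B3LYP-D3(BJ)/def2-SVP in the gas phase that comes to 1.0 kcal/mol.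

Which way, and by how much, does each level shift the barrier against the level of the geometries? In electronic energy in the gas phase, the change from B3LYP-D3(BJ)/def2-SVP to PBE0-D3(BJ)/def2-TZVP//B3LYP-D3(BJ)/def2-SVP lowers the barrier, counted from the reactant at its lowest located minimum, by 1.9 kcal/mol. In electronic energy in the gas phase, the change from B3LYP-D3(BJ)/def2-SVP to ωB97M-V/def2-TZVP//B3LYP-D3(BJ)/def2-SVP moves the barrier, counted from the reactant at its lowest located minimum, by 0.6 kcal/mol, which counts as about the same. In electronic energy in the gas phase, the change from B3LYP-D3(BJ)/def2-SVP to ωB97X-D/def2-SVP//B3LYP-D3(BJ)/def2-SVP raises the barrier, counted from the reactant at its lowest located minimum, by 1.1 kcal/mol. In electronic energy in the gas phase, the change from B3LYP-D3(BJ)/def2-SVP to ωB97X-D/def2-TZVP//B3LYP-D3(BJ)/def2-SVP raises the barrier, counted from the reactant at its lowest located minimum, by 1.4 kcal/mol.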